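In `C/[N:9]=[N+:4](\C)[N-:3]C(=O)C(F)(F)F.C/[CH:7]=[CH:5]/C>>C[N:9]1[N:4](C)[N:3](C(=O)C(F)(F)F)[C@@H:5](C)[C@@H:7]1C`, a methyl group sits on each of N9, N4, C5 and C7, and a trifluoroacetyl group sits on N3. As drawn, from left to right, this step is a 1,3-dipolar cycloaddition of an azimine to an alkene. The azimine is an open chain of three nitrogen atoms in which N9 and N4 share a double bond, N4 bears a formal positive charge and N3 bears a formal negative charge. N4 is the middle atom of that chain, and N9 and N3 are its two ends. Bonded to N3 stands a carbonyl carbon, whose remaining substituent is a trifluoromethyl group with its three fluorine atoms. In the alkene, C7 and C5 share a double bond, each of them carries one hydrogen, and the two methyl groups are drawn trans across that bond. Two bonds form: N9-C7 joins one end of the nitrogen chain to one alkene carbon, and N3-C5 joins the other end to the other alkene carbon. N9-N4 drops to a single bond. C7-C5 drops to a single bond. The product is a saturated five-membered ring, read round as N9, N4, N3, C5 and C7. Its three nitrogen atoms carry no formal charge, and each has three single bonds. C5 and C7 are stereocentres in the product, each bonded to a hydrogen, a methyl group, a ring nitrogen and the neighbouring ring carbon, and the drawing assigns a configuration to each. All barriers rest on electronic energies from B3LYP-D3(BJ)/def2-SVP; every barrier is taken from the separated molecules; a solvent model enters by single points alone, on the geometries optimised in the gas phase. For this step the calculation gives a barrier of 5.7 kcal/mol in the gas phase and of 8.6 kcal/mol in a conductor-like polarizable continuum model of toluene, a shift of +2.9 kcal/mol with the change of medium. Across the 203 steps counted in this class, a median shift of +2.3 kcal/mol is found, and a span of +1.0 kcal/mol to +3.5 kcal/mol for eight of ten; this step, itself counted, lies within that span. With a further step of the class in view, the estimate of the barrier in the conductor-like model of toluene is the value in the gas phase plus 2.3 kcal/mol; the margin on that is 1.3 kcal/mol, the span's greatest distance from the median; such a margin leaves the continuum model's own error aside; at 1.3 kcal/mol the margin is over half of the median's 2.3 kcal/mol: the rule says which way the barrier shifts rather than how far. Carried out on this step, the rule gives 5.7 kcal/mol plus 2.3 kcal/mol, that is 8.0 kcal/mol, beside 8.6 kcal/mol computed in the conductor-like model of toluene, a distance of 0.6 kcal/mol, inside the margin; with nothing added the gap would be 2.9 kcal/mol. On the same geometries the more reliable ωB97M-V/def2-TZVP gives this step a gas-phase barrier of 14.7 kcal/mol.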